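Let us put the step on the board, with its labels, and look at it for a while: `c1c2c(nc(n2ccc1)C(C)C)C(N[C@@H]1[C@H]2C[N:6](C[C@@H]12)CCCOC)=O.C(=C)[CH2:2][Br:5]>>C=C[CH2:2][N@@+:6]1(CCCOC)C[C@@H]2[C@H](C1)[C@H]2NC(=O)c1nc(C(C)C)n2ccccc12.[Br-:5]`.

The forecaster thought first of the charges that two neutral partners must create as an ammonium cation and a bromide anion. In kind, the step is an SN2 attack on an alkyl halide by a tertiary amine. Let us read the drawing together. On the left, N6 sits in a ring and carries the methoxypropyl chain, and C2 is the methylene carbon of the allyl bromide, bonded to Br5. On the right, N6 bears four carbons and a positive charge, and Br5 stands alone as bromide. N6-C2 forms and C2-Br5 breaks. The substrate also has a five-membered ring fused to a cyclopropane, and an amide nitrogen sits on that three-membered ring.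

The forecaster reasoned that nothing around the two partners would ease the separation of those charges. It reasoned that the vinyl group beside C2 should help through its pi system, and that the saddle point would be looser for it. The forecaster judged N6 a fairly nucleophilic tertiary amine with its lone pair reasonably exposed. It assumed that the large substrate could support the emerging dipole, and that polarized hydrogens might give the departing bromide some electrostatic help. The forecaster concluded that the barrier should lie under those of small amine and alkyl halide pairs, and it expected a real cost all the same. At the transition state the forecaster expected C2-Br5 to be clearly stretched and N6-C2 to remain clearly longer than in the product.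

Let us turn to the calculation. OrbMol v2 (a neural network potential) provided both energies and geometries. For everything we write up from here, values are gas-phase electronic energy, counted from the two partners' complex, unless noted. How high is the step? The board now carries a 24.4 kcal/mol barrier. The blind guess of 16.0 kcal/mol for the barrier lies 8.4 kcal/mol under the calculated value. The path was followed from a single starting conformer.

Next come the two bonds at the saddle point. GFN2-xTB provided both the charges and the Wiberg bond orders. We begin with the new bond. The optimised saddle point shows N6-C2 at 2.00 Å at the transition state. The forecast of 2.13 Å for N6-C2 is 0.13 Å longer than the calculated value. In the product we find an N6-C2 separation of 1.52 Å at the path's product end. Back at the saddle point, the computed structure shows N6-C2 with a bond order of 0.34 in the transition structure, next to C2-Br5 with a bond order of 0.46.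

Now the bond to bromine. In the reactant we have a C2-Br5 separation of 1.96 Å at the reactant end of the path, and the saddle point shows C2-Br5 measuring 2.55 Å in the transition state. The guess of 2.52 Å for C2-Br5 is 0.03 Å shorter than the calculated value. The potential approximates ωB97M-V/def2-TZVPD.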